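`CC(=O)[N-:6]/[N+:2](C)=[N:3]/C.CO[C:5](C)=[CH2:9]`

Take two new bonds, N3-C9 and N6-C5, and find them in this reaction: `CC(=O)[N-:6]/[N+:2](C)=[N:3]/C.CO[C:5](C)=[CH2:9]>>CO[C@@:5]1(C)[N:6](C(C)=O)[N:2](C)[N:3](C)[CH2:9]1`. As drawn, from left to right, this step is a 1,3-dipolar cycloaddition of an azimine to an alkene.

What do you have on the left? The azimine is a chain of three nitrogens. N6, at one end, carries the acetyl group and the formal negative charge. N2, in the middle, carries a methyl group and the formal positive charge. N3, at the other end, is joined to N2 by a double bond and carries a methyl group of its own. Now the alkene: C9 is a bare methylene end, and C5 carries a methyl group and a methoxy group.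

Where do the new bonds land? N3-C9 ties the methylene end to the methyl-bearing end of the chain, and N6-C5 ties the acetyl-bearing end to the carbon with the methoxy group.

And what is gone on the right? N3-N2 drops to a single bond, and C9-C5 drops to a single bond. The formal charges on N6 and N2 are gone as well, and every atom pair stays connected.

The product is a single five-membered ring of three nitrogens and two carbons. You will see C5 drawn there as a stereocentre with one configuration.

By reaction energy is meant the difference between the separate, relaxed molecules of the two sides; the energies are electronic, in the gas phase; the geometries come from B3LYP-D3(BJ)/def2-SVP and stay the same at both levels. This step's reaction energy is -33.3 kcal/mol at B3LYP/def2-SVP and -43.9 kcal/mol at B3LYP-D3(BJ)/def2-SVP, a shift of -10.6 kcal/mol. Within the class, over 232 counted steps, the median shift is -9.4 kcal/mol and eight of ten fall between -10.9 kcal/mol and -7.8 kcal/mol; this step, one of those counted, lies inside that span. As to a further step of the class, the reaction energy at B3LYP-D3(BJ)/def2-SVP is estimated as the one at B3LYP/def2-SVP less 9.4 kcal/mol, give or take 1.6 kcal/mol (how far the span above reaches from its median); the margin is on the shift between the two levels alone, not on how accurate either level is. On this step: -33.3 kcal/mol less 9.4 kcal/mol gives -42.7 kcal/mol, where B3LYP-D3(BJ)/def2-SVP gives -43.9 kcal/mol, a gap of 1.2 kcal/mol, inside the margin.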